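How do I read the barrier of this reaction between a nitrone and an alkyne?

Let us begin with the groups on the reacting atoms, all of which can be read from the drawing: `C=CC[N+:4](=[CH2:2])[O-:3].CC(C)[C:5]#[CH:6]>>C=CC[N:4]1[CH2:2][CH:6]=[C:5](C(C)C)[O:3]1`. As drawn, from left to right, this step is a 1,3-dipolar cycloaddition of a nitrone to an alkyne.

Take the nitrone atom by atom. N4 carries the formal positive charge and also an allyl group, attached through that group's methylene carbon. O3 is bonded to N4 and carries the formal negative charge. C2 is a plain methylene end with two hydrogens and no further group, and it is double-bonded to N4. The double bond of the allyl group is drawn the same on both sides of the arrow, so it plays no part in the change as written.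

Now the alkyne, which is a terminal one. A triple bond joins C5 to C6. C6 carries one hydrogen, and C5 carries an isopropyl group.

Each molecule therefore offers two ends: C2 and O3 on the nitrone, C6 and C5 on the alkyne. The labels pair them off, with the methylene end C2 going to the hydrogen-bearing C6, and O3 going to C5, the carbon with the isopropyl group. Two bonds form, C2-C6 and O3-C5. The C2-N4 double bond drops to a single bond. The C6-C5 triple bond drops to a double bond. At the saddle point, the reacting atoms C2, C6, C5, O3 and N4 form a ring of five atoms.

What is new in the product is a ring of five atoms, closed by those two new bonds. Its nitrogen and oxygen are neutral as drawn, N4 still bears the allyl group, and C5 now bears O3 beside the isopropyl group.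

B3LYP-D3(BJ)/def2-SVP for energies, geometries and harmonic frequencies alike, ideal gases at 298.15 K and 1 atm each; in this class two molecules meet at the saddle point, and barriers count from the separated molecules. A Gibbs free energy of activation adds to the electronic barrier the changes in zero-point energy, thermal enthalpy and, times minus the temperature, entropy. The barrier goes from 6.5 kcal/mol in electronic energy to 20.0 kcal/mol in free energy: by +13.5 kcal/mol. By itself the entropy term is +12.9 kcal/mol: two molecules that moved freely are one unit at the saddle point, and that motion is now vibration. 201 reactions of the class are counted: their median correction is +13.1 kcal/mol, and four of five run from +12.0 kcal/mol to +14.2 kcal/mol; here it lies inside that range. A margin of 1.1 kcal/mol around the electronic barrier plus 13.1 kcal/mol took in at least four in five of these reactions: keep it for a further reaction. Here: 6.5 kcal/mol plus 13.1 kcal/mol makes 19.6 kcal/mol, against 20.0 kcal/mol computed: 0.4 kcal/mol apart, inside the margin.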